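What can be read off the drawing comes first. The oxazol-2-yl member reacts as `Br[C:3]([CH:7]=[CH2:6])=[CH2:2].c1coc([CH:9]=[O:8])n1>>Br[C:3]1=[CH:7][CH2:6][O:8][C@@H:9](c2ncco2)[CH2:2]1`: the diene `[CH2:6]=[CH:7][C:3](=[CH2:2])Br` meets the aldehyde `[O:8]=[CH:9]c1ncco1`. Two bonds form, C2-C9 and C6-O8, and C9-O8 drops to a single bond. C3-C7 rises to a double bond, while C2-C3 and C7-C6 drop to single bonds. A ring of six atoms closes, with bromine on C3 and the oxazol-2-yl group on C9.

The second member is `Br[C:3]([CH:7]=[CH2:6])=[CH2:2].CC(=O)OC[CH:9]=[O:8]>>CC(=O)OC[C@H:9]1[CH2:2][C:3](Br)=[CH:7][CH2:6][O:8]1`, with the same diene and the aldehyde `CC(=O)OC[CH:9]=[O:8]`. The one change is the group on C9, where acetoxymethyl takes the place of oxazol-2-yl. C9 gains a bond in the reaction, so the change sits directly on a reacting atom, at one end of C2-C9.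

The drawing alone leaves the rest open. Does the barrier move at all, and in which direction? Does the change reach C2-C9 alone, or C6-O8 too? Does the charge on C9 differ? How evenly do the bonds change, and where does the step end?

The barrier has to be settled before anything else. The setting, unless another is named: electronic energy, ωB97M-V/def2-TZVP//B3LYP-D3(BJ)/def2-SVP, the gas phase, with a barrier measured from the separated molecules. For this swap on C9, going from the acetoxymethyl member to the oxazol-2-yl member lowers the barrier in electronic energy above the separated molecules at ωB97M-V/def2-TZVP//B3LYP-D3(BJ)/def2-SVP in the gas phase by 1.2 kcal/mol, from 22.9 kcal/mol to 21.7 kcal/mol.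

Each transition state now needs its own look. Bond orders are Wiberg bond orders in the IAO basis and charges are IAO charges, at B3LYP-D3(BJ)/def2-SVP. Where on the path does each one stand? The transition state is central in both members.

The bond at the changed carbon is C2-C9, and its partner across the ring is C6-O8. Have they come equally far in the two members? For these bonds and the atoms around them, the two members are about the same in the mean share of their change in bond order that the two forming bonds have made, the charge on C2, the charge on C6 and the charge on O8, all at the transition state.

That leaves C9, the carbon that carries the change. What charge does it bear in each member? The acetoxymethyl member shows a charge of 0.16 e on C9 at the transition state of the acetoxymethyl member, and the oxazol-2-yl member shows a charge of 0.14 e on C9 at the transition state of the oxazol-2-yl member.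

How evenly do the two forming bonds share the change? The synchronicity at the transition state of the acetoxymethyl member, 0.85, is smaller than that at the transition state of the oxazol-2-yl member, 0.93.

Where does the step end, once the new ring is made? The reaction energy in electronic energy between the separate, relaxed molecules of the two sides at ωB97M-V/def2-TZVP//B3LYP-D3(BJ)/def2-SVP in the gas phase for the acetoxymethyl member, -29.3 kcal/mol, and that for the oxazol-2-yl member, -29.2 kcal/mol, are about the same.

A last doubt remains: how far does the gap between the barriers hang on the method? For this pair, the barrier in electronic energy above the separated molecules at B3LYP-D3(BJ)/def2-SVP in the gas phase for the acetoxymethyl member, 17.0 kcal/mol, and that for the oxazol-2-yl member, 16.7 kcal/mol, are about the same.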